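`C[BH-:4](C)[O+:5]=[C:9](C)Cc1ccco1`

Which groups sit at the reacting atoms? Boron B4 carries two methyl groups and the hydrogen H4, and the carbon C9 carries a methyl group and a methylene group that leads to a furan ring. The step is drawn as `C[BH-:4](C)[O+:5]=[C:9](C)Cc1ccco1>>C[B:4](C)[O:5][C@@H:9](C)Cc1ccco1`.

As drawn, from left to right, this step is a hydride shift from boron to carbon in the Lewis adduct of a borane and a carbonyl compound.

What is the molecule on the left? It is a single species in which the oxygen O5 of a ketone is bonded to the boron of dimethylborane. As drawn, B4 holds a formal negative charge and O5 a formal positive charge, and O5 is double-bonded to C9. The two charges lie on neighbouring atoms, and the molecule as a whole is neutral.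

What is the molecule on the right? It is again a single species, this time with no formal charge on any atom. O5 bridges a three-coordinate boron and a saturated carbon. C9 is a stereocentre here, drawn in one configuration.

Which bonds are new, and which are gone? H4-C9 is the new bond, and B4-H4 is lost. C9-O5 drops to a single bond. One molecule stands on each side of the arrow, and H4 is the only atom that changes its partner.

Everything here is at B3LYP-D3(BJ)/def2-SVP in the gas phase, the geometries and harmonic frequencies too; for both reaction energies the reactant side's energy is taken off the product side's: a difference between the reactant and the product, each at its lowest located minimum; the class is one in which one molecule becomes another. For this step the calculation gives a reaction energy of -43.2 kcal/mol in electronic energy and of -40.9 kcal/mol with zero-point energy: its correction is +2.3 kcal/mol. Zero-point energy is what vibrations hold even at absolute zero; the number of molecules stays the same, so no free motion is traded for vibration: the correction comes from vibrations that have grown stiffer or softer. Across all classes, over 14,077 computed steps in which one molecule becomes another (none larger than 26 non-hydrogen atoms), 0.0 kcal/mol is the median correction, and from -0.9 kcal/mol to +1.8 kcal/mol lie four in five; without a class to go by, the estimate is the electronic reaction energy itself, give or take 1.8 kcal/mol. Narrowed to this class (253 counted steps) the median correction is +2.6 kcal/mol and four in five fall between +2.1 kcal/mol and +2.8 kcal/mol; this step lies inside that range. The reaction energy with zero-point energy of a further step of this class is estimated by its electronic reaction energy plus 2.6 kcal/mol, the margin being 0.5 kcal/mol, as far as that range reaches from the median; a margin here is on the correction alone, not on the reaction energy's own accuracy. This step by the coarser rule: -43.2 kcal/mol unchanged, against -40.9 kcal/mol from the calculation, a gap of 2.3 kcal/mol, outside that rule's margin of 1.8 kcal/mol. By the class's median, -43.2 kcal/mol plus 2.6 kcal/mol, the estimate for this step is -40.6 kcal/mol: a gap of 0.3 kcal/mol to the computed -40.9 kcal/mol, inside the class's margin of 0.5 kcal/mol; here the class's rule comes nearer.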